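Notes to self on the cycloaddition of `C=CC[N+:7](=[CH2:1])[O-:2]` with `C/[CH:6]=[CH:9]/C(F)(F)F`, forecast first and calculation second.

The forecaster's first thought was that the three-atom unit C1, N7, O2 would add across the double bond of the other molecule in a single event. The drawn structures say what has to happen. C1-C9 forms and O2-C6 forms, and the product `C=CC[N:7]1[CH2:1][C@H:9](C(F)(F)F)[C@@H:6](C)[O:2]1` holds a ring made of C1, N7, O2, C6 and C9. The trifluoromethyl group stands on C9 and a methyl group on C6. C1 is a plain methylene end, and N7 carries the allyl group. For the naming used from here on, partner A is `C=CC[N+:7](=[CH2:1])[O-:2]`, which bears C1, O2 and N7, and partner B is `C/[CH:6]=[CH:9]/C(F)(F)F`, which bears C6 and C9.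

How the forecaster got to its guesses. The forecaster reasoned that the trifluoromethyl group would make the alkene electron poor, and mistook the unsubstituted C1 for the most nucleophilic end of the three-atom unit; in a nitrone such as this, that end is the oxygen. It reasoned that C1 should therefore reach C9 sooner than O2 reaches C6, so the carbon-carbon contact was expected to be the shorter of the two at the saddle point. The forecaster thought the methyl group on C6 would add some resistance at the oxygen end, which should push the same way. The forecaster judged that both bonds would still be forming as one event, so it expected a transition state in the middle of the path. On the barrier, the forecaster argued that the pair would lack a good orbital match, since the alkene was thought to have only an inductive pull on it. It also expected the entropy cost of bringing two molecules into one to add to the free energy.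

Now the calculation, geometry before energies. The reacting atoms form a ring of five at the saddle point, in the exo arrangement, and the optimised structure has a single imaginary frequency of 369i cm-1. Within that mode, C1-C9 makes up 61% of the stretching of the two forming bonds in the imaginary mode, and O2-C6 makes up 39% of the stretching of the two forming bonds in the imaginary mode.

The carbon-carbon contact is the one to check at the start: the saddle point shows C1-C9 at 2.19 Å at the transition state. On this distance, the forecast of 2.20 Å for C1-C9 came out 0.01 Å too long, which counts as a hit. For reference, the finished ring has C1-C9 at 1.55 Å at the product end of the path.

Then the oxygen end. The optimised saddle point has O2-C6 at 2.07 Å at the transition state. The forecast of 2.30 Å for O2-C6 came out 0.23 Å too long. The guess that the carbon-carbon contact would be the shorter of the two does not hold. In the finished ring the calculation finds O2-C6 at 1.44 Å at the product end of the path.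

Next question: how far have the bonds come? A convention is needed here: by bond order is meant the Wiberg bond order in the IAO basis, by charge the IAO charge, at B3LYP-D3(BJ)/def2-SVP. For the two new contacts, the bond order of C1-C9 at the transition state, 0.37, and that of O2-C6, 0.37, are about the same. The bonds already present show C1-N7 with a bond order of 1.40 at the transition state, C9-C6 with a bond order of 1.46 and N7-O2 with a bond order of 1.21. Measured as progress, on average the two forming bonds stand at 38% of their change in bond order, and along the path the bonds change in one stage. As to where the saddle point lies on the path, the blind forecast that the transition state would be central does not hold: the saddle point is early.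

A look at the electrons. On the frontier orbitals, the gap from the HOMO of partner A to the LUMO of partner B at B3LYP-D3(BJ)/def2-SVP, 5.5 eV, is smaller than the gap from the HOMO of partner B to the LUMO of partner A at B3LYP-D3(BJ)/def2-SVP, 7.2 eV. In terms of charge moved between the molecules, partner A has given up 0.05 e of charge at the transition state.

Energies now. The convention for these notes: energies are given in free energy (harmonic, 1 M) at ωB97M-V/def2-TZVP//B3LYP-D3(BJ)/def2-SVP in the gas phase, unless something else is named, and a barrier is counted from the separated molecules. Splitting up the electronic barrier, the electronic distortion energy of partner B at B3LYP-D3(BJ)/def2-SVP in the gas phase, 11.0 kcal/mol, is smaller than that of partner A, 13.8 kcal/mol. Against that cost stands an electronic interaction energy of -23.8 kcal/mol between the two distorted partners at the transition state at B3LYP-D3(BJ)/def2-SVP in the gas phase. What remains is a barrier in electronic energy above the separated molecules at B3LYP-D3(BJ)/def2-SVP in the gas phase that comes to 1.1 kcal/mol. Across the ring closure the computed balance is a -21.9 kcal/mol reaction energy in free energy (harmonic, 1 M) between the separate, relaxed molecules of the two sides at ωB97M-V/def2-TZVP//B3LYP-D3(BJ)/def2-SVP in the gas phase.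

Worth remembering how the functional and basis set move the number, so two other values for my own reference. One is a barrier in free energy (harmonic, 1 M) above the separated molecules at B3LYP-D3(BJ)/def2-SVP in the gas phase that comes to 14.5 kcal/mol. Another is a barrier in free energy (harmonic, 1 M) above the separated molecules at ωB97X-D/def2-TZVP//B3LYP-D3(BJ)/def2-SVP in the gas phase that comes to 23.5 kcal/mol. The value to keep for this step is a barrier in free energy (harmonic, 1 M) above the separated molecules at ωB97M-V/def2-TZVP//B3LYP-D3(BJ)/def2-SVP in the gas phase that comes to 20.8 kcal/mol. Set against that number, the blind forecast of 26.0 kcal/mol for the barrier in free energy (harmonic, 1 M) above the separated molecules at ωB97M-V/def2-TZVP//B3LYP-D3(BJ)/def2-SVP in the gas phase came out 5.2 kcal/mol too high. Endo and exo go by the alkene's methyl group here, and not by its trifluoromethyl group.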